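The path begins at the reactant end, before any bond has started to change, with a ketone and a borane held in one molecule. The step as drawn is `C[Si](C)(C)CC[C:2](C)=[O+:4][BH3-:1]>>C[Si](C)(C)CC[C@H:2](C)[O:4][BH2:1]`. The step drawn here, read from left to right, is a hydride shift from boron to carbon in the Lewis adduct of a borane and a carbonyl compound.

In the reactant, O4 is the oxygen of the ketone. It holds a double bond to C2 and a single bond to B1, and the structure places a formal positive charge on O4 and a formal negative charge on B1. B1 bears three hydrogens, and O4 is its only other neighbour. H1 is the hydrogen of the three that reacts; the other two stay on boron throughout the step. C2, the carbonyl carbon, bears no hydrogen in the reactant. Its neighbours besides O4 are a methyl group and a methylene group. That methylene group is joined to a second one, and the second is joined to a silicon atom carrying three methyl groups. C2 therefore bears a trimethylsilylethyl chain, and two methylene groups separate it from silicon.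

H1 and C2 are not bonded in the reactant: the connection between them runs through B1 and O4, and the four atoms make an open chain with H1 and C2 at its ends. In the step, H1-C2 forms and B1-H1 breaks, so one bond forms and one breaks. C2-O4 drops to a single bond. B1 and O4 are joined by a single line on both sides of the drawing.

In the product, C2 holds four single bonds: to the former H1, to O4, to the methyl group and to the silyl-bearing chain. These four substituents all differ, so C2 is a stereocentre, and the product is drawn with one configuration at it. O4 is bonded to C2 and B1, B1 retains two hydrogens, and neither atom carries a formal charge. The methyl group on C2, both methylene groups and the trimethylsilyl group take no part in the bond changes as drawn.

Energies are electronic, at B3LYP-D3(BJ)/def2-SVP in the gas phase, counted from the minimum at the reactant end of the path; how far a bond has come means the share made of its change in Wiberg bond order between the path's two ends. The step has a barrier of 15.4 kcal/mol and a reaction energy of -32.0 kcal/mol. The saddle point in numbers: H1-C2 2.18 Å (bond order 0.03) and B1-H1 1.23 Å (bond order 0.92). The 85 steps of its class, computed alike, have a median of 10% for how far the two forming and breaking bonds have come at the saddle point, and eight of ten lie between 4% and 14%; here it is 4% on the mean: this step lies at the lower edge of that span, within a point of its end. Cut in two at their median reaction energy, -37.5 kcal/mol, these steps part so: the more downhill half has its saddle points at a median of 12%, the other half at 10%: 2 points apart, the more downhill half the further along, but step by step the tie is weak (a correlation of -0.16 between reaction energy and progress; short of -0.50): in this class the two halves do not part clearly; this step is of the less downhill half. Its class beside two others computed alike, in the order of their median reaction energies; each gives that median and the median of how far the bonds have come at the saddle points: this step's own class, 85 steps: -37.5 kcal/mol, 10%; 397 steps of the kind a 1,3-dipolar cycloaddition of a nitrone to an alkene: -20.2 kcal/mol, 39%; 175 steps of the kind a 1,5-shift of an acyl group between the two oxygens of an enol ester of a 1,3-dicarbonyl compound: +0.3 kcal/mol, 50%. In this step's class the bonds have come within 6 points of the class's median in eight of ten or more of the steps: so much to allow for on a next step of the class.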